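A discussion of this case opens with the frontier orbitals of the two molecules in the step `CC(=O)[C:8]#[N+:5][S-:7].CO[C@@H](C)[CH:3]=[O:4]>>CO[C@@H](C)[C@@H:3]1[S:7][N:5]=[C:8](C(C)=O)[O:4]1`. Partner A is `CC(=O)[C:8]#[N+:5][S-:7]`, which bears N5, S7 and C8, and partner B is `CO[C@@H](C)[CH:3]=[O:4]`, which bears C3 and O4. In the calculation, partner A has the HOMO of partner A at -6.5 eV at B3LYP-D3(BJ)/def2-SVP and the LUMO of partner A at -2.7 eV at B3LYP-D3(BJ)/def2-SVP. Partner B, for its part, has the HOMO of partner B at -7.1 eV at B3LYP-D3(BJ)/def2-SVP and the LUMO of partner B at -0.9 eV at B3LYP-D3(BJ)/def2-SVP. Which occupied orbital lies closest to which empty one across the pair? The gap from the HOMO of partner B to the LUMO of partner A at B3LYP-D3(BJ)/def2-SVP, 4.4 eV, is smaller than the gap from the HOMO of partner A to the LUMO of partner B at B3LYP-D3(BJ)/def2-SVP, 5.6 eV. Which way charge actually passes is a separate question, and it waits until the transition state is in view.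

The step drawn here, read from left to right, is a 1,3-dipolar cycloaddition of a nitrile sulfide to a carbonyl group.

The drawing shows what has to change. Two bonds form, C8-O4 and S7-C3, and the product is a five-membered ring. Its ring runs from C3 through S7, N5 and C8 to O4 and back to C3. O4-C3 drops to a single bond. C8-N5 is drawn triple in partner A and double in the product. N5 carries the formal positive charge of partner A and S7 the formal negative one. An acetyl group stands on C8. C3 is the aldehyde carbon, joined to a stereocentre that bears a methoxy group and a methyl group.

How long are the two new contacts at the transition state? The optimised structure there has C8-O4 at 2.00 Å and S7-C3 at 2.50 Å at the transition state. The finished ring has C8-O4 at 1.37 Å at the product end of the path and S7-C3 at 1.88 Å.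

By bond order is meant the Wiberg bond order in the IAO basis, by charge the IAO charge, at B3LYP-D3(BJ)/def2-SVP. How far has each forming bond come at the saddle point? The two stand at a bond order of 0.29 for C8-O4 at the transition state and a bond order of 0.38 for S7-C3. C8-O4 has made 28% of its change in bond order, and S7-C3 has made 38% of its change in bond order. The two forming bonds have made 33% of their change in bond order on average, with a synchronicity of 0.84 at the transition state. What of the two drawn multiple bonds? The same structure has a bond order of 2.18 for C8-N5 at the transition state and a bond order of 1.53 for O4-C3. This is an early transition state, and along the path the bonds change in one stage.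

Which way does charge pass between the partners at this point? Partner A has given up 0.15 e of charge at the transition state, and partner B has taken up 0.15 e of charge at the transition state. On S7, which enters the new ring from partner A, the calculation places a charge of -0.02 e on S7 at the reactant end of the path beside a charge of 0.10 e on S7 at the transition state. On C3 of partner B stand a charge of 0.27 e on C3 at the reactant end of the path and a charge of 0.17 e on C3 at the transition state.

Here the level is ωB97M-V/def2-TZVP//B3LYP-D3(BJ)/def2-SVP in the gas phase, energies are told in electronic energy and a barrier is measured from the complex of the two partners, save where something else is named. What does it cost to bend each partner into its shape at the transition state? The electronic distortion energy of partner B at B3LYP-D3(BJ)/def2-SVP in the gas phase, 6.2 kcal/mol, is smaller than that of partner A, 17.6 kcal/mol. Set against this, the partners have an electronic interaction energy of -25.2 kcal/mol between the two distorted partners at the transition state at B3LYP-D3(BJ)/def2-SVP in the gas phase. How high, then, is the climb? The calculation gives a barrier of 9.2 kcal/mol at ωB97M-V/def2-TZVP//B3LYP-D3(BJ)/def2-SVP in the gas phase, in electronic energy, above the complex of the two partners. Where does the step end? The path closes with a reaction energy of -34.9 kcal/mol at ωB97M-V/def2-TZVP//B3LYP-D3(BJ)/def2-SVP in the gas phase, in electronic energy, between the minima at the two ends of the path.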